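`CC(=O)[C:3]1=[CH:7][C@H:9](c2ccccc2)[S:6](=O)(=O)[CH2:1]1`

Two rings, one difference. The group on C3 is acetyl in `CC(=O)[C:3]1=[CH:7][C@H:9](c2ccccc2)[S:6](=O)(=O)[CH2:1]1` and cyanomethyl in `N#CC[C:3]1=[CH:7][C@H:9](c2ccccc2)[S:6](=O)(=O)[CH2:1]1`; every other atom stays as it is. I walk round the ring: C3, C7, C9, S6, C1, five atoms, with the phenyl group on C9. Sulfur dioxide has to leave. C1-S6 breaks and C9-S6 breaks. C9-C7 rises to a double bond, C3-C1 rises to a double bond, and C7-C3 drops to a single bond.

Now I place the change. The varied group sits on C3. C3 keeps its three neighbours, and its bonds only change order. C1 is one of those neighbours, and C1 carries a breaking bond. That gives me my questions. How high is the barrier in each member? What happens at C1-S6, right beside the group? And at C9-S6, with C7 between C9 and C3?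

Barrier first. Unless something else is named, an energy here is an electronic energy at ωB97M-V/def2-TZVP on geometries from B3LYP-D3(BJ)/def2-SVP in the gas phase, and a barrier is counted from the reactant at its lowest located minimum. I compare the two members: from the cyanomethyl member to the acetyl member the barrier in electronic energy above the reactant at its lowest located minimum at ωB97M-V/def2-TZVP//B3LYP-D3(BJ)/def2-SVP in the gas phase goes down by 1.1 kcal/mol, from 29.1 kcal/mol to 28.0 kcal/mol.

Now the transition states. By bond order is meant the Wiberg bond order in the IAO basis, at B3LYP-D3(BJ)/def2-SVP. I begin with C1-S6 and C9-S6 in the acetyl member: C9-S6 at the transition state of the acetyl member, 2.50 Å, is longer than C1-S6, 2.08 Å. The cyanomethyl member is next: C1-S6 at the transition state of the cyanomethyl member, 2.09 Å, is shorter than C9-S6, 2.48 Å.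

Which of the two bonds has come further? I check each member in turn. C9-S6 is further along than C1-S6 at the transition state of the acetyl member, and at the transition state of the cyanomethyl member, C9-S6 is further along than C1-S6. I set the members side by side: the two members are about the same in the C9-S6 distance, the C1-S6 distance, the share of its change in bond order that C9-S6 has made and the share of its change in bond order that C1-S6 has made, all at the transition state. And the place of the saddle point on the path? The transition state is central in both members.

Where does the step end? At the diene, `C=C(/C=C/c1ccccc1)C(C)=O` for acetyl and `C=C(/C=C/c1ccccc1)CC#N` for cyanomethyl, with sulfur dioxide beside it. The reaction energy in electronic energy between the separate, relaxed molecules of the two sides at ωB97M-V/def2-TZVP//B3LYP-D3(BJ)/def2-SVP in the gas phase for the acetyl member, 16.3 kcal/mol, is higher than that for the cyanomethyl member, 13.3 kcal/mol.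

And the barriers from the method that made the geometries? The barrier in electronic energy above the reactant at its lowest located minimum at B3LYP-D3(BJ)/def2-SVP in the gas phase for the cyanomethyl member, 15.5 kcal/mol, is higher than that for the acetyl member, 14.1 kcal/mol.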